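How much of the one new bond exists at the saddle point of this step?

Notes, starting from the drawing: `CC(C)[C:1]#[N+:5][N-:9][CH:4]=[CH2:8]>>CC(C)[C:1]1=[N:5][N:9]=[CH:4][CH2:8]1`.

As drawn, from left to right, this step is a 1,5-electrocyclisation of an N-vinyl nitrile imine.

Left side: an isopropyl group sits on C1, and C1 is triple-bonded to N5, which carries the formal plus charge. N9 carries the formal minus charge and links N5 to a vinyl group made of C4 and C8, with C8 as the methylene end. The right side is a five-membered ring holding two nitrogens and three carbons, with no formal charges and an isopropyl group as its one substituent.

Bookkeeping from the drawings: C1-C8 forms, and no bond breaks. C4-C8 drops to a single bond and N9-C4 rises to a double bond. C1-N5 is drawn triple on the left and double on the right. N9-N5 is drawn single on both sides, so the drawing says nothing about it.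

Open questions for the saddle point. How long is the new bond there? Has each of the other bonds moved by the same amount? Does either carbon end shift its charge on the way? And how high is the climb?

Length comes straight from the optimised structures, which have C1-C8 at 2.39 Å at the transition state, to set beside C1-C8 at 1.51 Å at the product end of the path.

For the electronic side, bond orders are Wiberg bond orders in the IAO basis and charges are IAO charges, at B3LYP-D3(BJ)/def2-SVP. The saddle structure has a bond order of 0.33 for C1-C8 at the transition state. C1-C8 has covered 26% of the way to its product bond order.

The vinyl side of the chain shows a bond order of 1.55 for C4-C8 and a bond order of 1.37 for N9-C4. The nitrogen side shows a bond order of 2.07 for C1-N5 and a bond order of 1.31 for N9-N5.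

This is an early transition state. Along the path the bonds change in one stage.

Now the two carbon ends. The calculation starts from C1 with a charge of -0.01 e at the reactant end of the path and C8 with a charge of -0.37 e. Beside those stand C1 with a charge of 0.07 e at the transition state and C8 with a charge of -0.38 e.

Energies next, and the convention for them: barriers are counted from the minimum at the reactant end of the path; unless something else is named they are given in free energy (low modes after Grimme, 1 atm), in the gas phase, at ωB97M-V/def2-TZVP//B3LYP-D3(BJ)/def2-SVP.

With the saddle point and the minima on both sides kept as optimised at B3LYP-D3(BJ)/def2-SVP, the barrier in free energy (low modes after Grimme, 1 atm) above the minimum at the reactant end of the path in the gas phase comes to 17.5 kcal/mol at B3LYP-D3(BJ)/def2-SVP, 16.6 kcal/mol at B3LYP-D3(BJ)/def2-TZVP, 15.5 kcal/mol at ωB97X-D/6-311+G(d,p), 17.2 kcal/mol at ωB97X-D/def2-SVP and 13.9 kcal/mol at ωB97M-V/def2-TZVP.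

Does a continuum medium move the climb? For the polar case, going from the gas phase to the SMD (solvation model based on density) continuum model of acetonitrile at B3LYP-D3(BJ)/def2-SVP, in electronic energy, lowers the barrier, counted from the reactant at its lowest located minimum, by 1.1 kcal/mol. For the other medium, going from the gas phase to the SMD (solvation model based on density) continuum model of toluene at B3LYP-D3(BJ)/def2-SVP, in electronic energy, moves the barrier, counted from the reactant at its lowest located minimum, by 0.0 kcal/mol, which counts as about the same.

Last question: where does the step end? The path closes with a reaction energy of -46.2 kcal/mol in free energy (low modes after Grimme, 1 atm) between the minima at the two ends of the path at ωB97M-V/def2-TZVP//B3LYP-D3(BJ)/def2-SVP in the gas phase.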